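Start at the reactant end of the path, with the two partners as the reaction draws them: `O=[C:4]=[C:3](F)F.COC(=O)C[C:9]#[C:6]C>>COC(=O)C[C:9]1=[C:6](C)[C:3](F)(F)[C:4]1=O`. As drawn, from left to right, this step is a [2+2] cycloaddition of a ketene with an alkyne to a cyclobutenone. Take the ketene on its own, `O=[C:4]=[C:3](F)F`. C4 carries the oxygen and a double bond to C3, and C3 carries two fluorines. Now take the alkyne, `COC(=O)C[C:9]#[C:6]C`. C6 and C9 share the triple bond; C6 bears a methyl group, and C9 bears a methylene group that leads on to the methyl ester. The right-hand side, `COC(=O)CC1=C(C)C(F)(F)C1=O`, holds a four-membered ring with a ketone carbonyl in it.

Read the labels across the arrow and you can name the changes yourself. C3-C6 is a new bond, joining the carbon with the two fluorines to the alkyne carbon with the methyl group. C4-C9 is a new bond too, joining the carbonyl carbon to the alkyne carbon with the methylene group. C3-C4 drops to a single bond, and C9-C6, drawn triple on the left, is drawn double on the right.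

The rest of the story comes from the calculation, and it comes with two conventions. What follows is electronic energy at B3LYP-D3(BJ)/def2-SVP in the gas phase, with each barrier counted from the complex of the two partners, wherever nothing else is named. The charges are IAO charges and the bond orders are of Wiberg's kind, in the IAO basis.

Where does the transition state lie? The transition state comes at 16% of the stretch of the path in which the bonds change. How high is it? The calculation gives a barrier of 4.6 kcal/mol above the complex of the two partners, in electronic energy at B3LYP-D3(BJ)/def2-SVP in the gas phase. Beside it, the calculation has a barrier of 6.6 kcal/mol above the complex of the two partners, in electronic energy at ωB97M-V/def2-TZVP//B3LYP-D3(BJ)/def2-SVP in the gas phase. Which of the two new bonds has come further at the transition state? At the transition state, C4-C9 is further along than C3-C6. How far have the two forming bonds come there? Early or late is judged here by the bond orders: on average the two forming bonds have come 19% of their way at the transition state (early under 40%, late over 60%), which makes it early; the place on the way, in per cent of the stretch, is a second measure.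

Now look at C4-C9 and C3-C6: the point at 25% of the stretch of the path in which the bonds change has an electronic energy at B3LYP-D3(BJ)/def2-SVP in the gas phase of 2.6 kcal/mol above the complex of the two partners, with 2.73 Å for C3-C6 (bond order 0.17), 1.67 Å for C4-C9 (0.64). Do the two new bonds change together or one after the other? Along the path C3-C6 lags behind C4-C9. The path runs in two stages through a single transition state, with no minimum between them. Stay with C3-C6 and C4-C9: the point at 99% of the stretch of the path in which the bonds change has an electronic energy at B3LYP-D3(BJ)/def2-SVP in the gas phase of 38.9 kcal/mol below the complex of the two partners, with 1.65 Å for C3-C6 (bond order 0.89), 1.48 Å for C4-C9 (1.00). At 99% of that stretch the path is not yet at its end: the energy there lies 32.6 kcal/mol above the minimum at the product end of the path. The step has a reaction energy of -71.5 kcal/mol between the minima at the two ends of the path, in electronic energy at B3LYP-D3(BJ)/def2-SVP in the gas phase.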